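For the bonds to be made and broken, start from the labelled drawing: `COC(=O)[C:2]([C:3](CC#N)=[CH2:9])=[N+:6]=[N-:8]>>COC(=O)[C:2]1=[C:3](CC#N)[CH2:9][N:8]=[N:6]1`. The step drawn here, read from left to right, is a 1,5-electrocyclisation of a vinyldiazo compound to a 3H-pyrazole. C9-N8 is the one bond that is new on the product side, and no link between labelled atoms is gone from the drawing. The left side is an open chain, a methyl ester whose carbon next to the carbonyl, C2, carries the diazo group. N6 is the nitrogen bonded to C2 and holds the formal plus charge; N8 is the free end of the group and holds the formal minus charge. C2 is also bonded to C3, and C3 has a double bond to C9, a plain methylene end with two hydrogens. C3 carries a cyanomethyl arm as its third substituent. The right side is a neutral five-membered ring of C2, C3, C9, N8 and N6, with no formal charge on either nitrogen. To get there, C9-C3 drops to a single bond and C3-C2 rises to a double bond. The carbon-nitrogen link at C2 is drawn double on the left and single on the right. C9 ends up as a ring methylene bonded to N8.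
Reaction energies are differences between the reactant and the product, each at its lowest located minimum; the comparison is of electronic energies in the gas phase; the two levels differ in how the energy is computed, not in the structures: the geometries are those of B3LYP-D3(BJ)/def2-SVP. The reaction energy of this step is -2.2 kcal/mol at B3LYP-D3(BJ)/def2-SVP, -8.6 kcal/mol at ωB97M-V/def2-TZVP: the reaction energy shifts by -6.4 kcal/mol. For this class (97 counted steps), the median shift is -6.7 kcal/mol and eight of ten fall between -7.8 kcal/mol and -5.7 kcal/mol; this step is among those counted and lies inside that span. For a further step of this class, its reaction energy at B3LYP-D3(BJ)/def2-SVP less 6.7 kcal/mol stands for the one at ωB97M-V/def2-TZVP, give or take 1.1 kcal/mol (how far that span reaches from its median); the margin is on the shift between the two levels alone, not on how accurate either level is. This step by the rule: -2.2 kcal/mol less 6.7 kcal/mol comes to -8.9 kcal/mol; the calculation at ωB97M-V/def2-TZVP has -8.6 kcal/mol, a gap of 0.3 kcal/mol, inside the margin.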